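The question is how high the barrier of the step `O=c1o[cH:3][cH:2][cH:7][c:5]1C(F)(F)F.CO[C:4]#[CH:9]>>CO[C:4]1=[CH:9][C@@:5]2(C(F)(F)F)C(=O)O[C@@H:3]1[CH:2]=[CH:7]2` stands and what its transition state looks like.

The forecaster reasoned that the lactone carbonyl and the trifluoromethyl group would pull electron density out of the six-membered ring, and that this ring should be the electron-poor component. As drawn, from left to right, this step is a Diels-Alder reaction of a 2-pyrone with an alkyne. Partner A is `O=c1o[cH:3][cH:2][cH:7][c:5]1C(F)(F)F`, which bears C2, C3, C5 and C7, and partner B is `[CH:9]#[C:4]OC`, which bears C4 and C9. The forecaster argued that the methoxy group on C4 would push electron density onto the terminal carbon C9. C9 should then be the nucleophilic end, and C4 should be able to carry positive character next to the oxygen lone pair. C5, the carbon that C9 would meet, was mistakenly thought to be the electrophilic end of the diene, which here is the far carbon C3. The forecaster concluded that the bond from C9 to C5 should run considerably ahead of the bond from C4 to C3 at the transition state. On that reasoning, one would expect a short C5-C9 distance there and a long C3-C4 distance. Partner A and partner B were thought to be activated in complementary senses. The forecaster reasoned that bending the alkyne and disturbing the conjugation of the ring would cost energy, and that polar stabilization would offset this cost. The height of the barrier above the complex of the two partners was guessed from that balance. The forecaster pictured one bond partly made and the other scarcely begun, and it concluded that the geometry should lie midway along the path.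

Now the calculation. The frontier orbitals of the separate molecules come first, with the HOMO of partner B at -6.6 eV at B3LYP-D3(BJ)/def2-SVP facing the LUMO of partner A at -2.5 eV at B3LYP-D3(BJ)/def2-SVP. Of the two possible pairings, the gap from the HOMO of partner B to the LUMO of partner A at B3LYP-D3(BJ)/def2-SVP, 4.1 eV, is smaller than the gap from the HOMO of partner A to the LUMO of partner B at B3LYP-D3(BJ)/def2-SVP, 8.6 eV.

Next comes the geometry. Two bonds form in this step, C5-C9 and C3-C4, and they close a new ring across partner A. In the drawn product, C7-C2 gains double-bond character, and a double bond stays between C4 and C9. The path runs in one stage. The optimised saddle point has a C5-C9 distance of 2.37 Å at the transition state. The forecast of 2.12 Å for C5-C9 came out 0.25 Å too short. For the other new bond, the same structure shows a C3-C4 distance of 2.13 Å. On this distance, the forecast of 2.50 Å for C3-C4 came out 0.37 Å too long. The path ends with a C5-C9 distance of 1.53 Å at the product end of the path and a C3-C4 distance of 1.52 Å.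

How far have the bonds come at the saddle point? Charges are IAO charges and bond orders are Wiberg bond orders in the IAO basis, at B3LYP-D3(BJ)/def2-SVP. The two new bonds carry a C5-C9 bond order of 0.27 at the transition state and a C3-C4 bond order of 0.35. Inside the ring of partner A, the same structure has a C7-C2 bond order of 1.45, a C5-C7 bond order of 1.40 and a C2-C3 bond order of 1.36. Between the two alkyne carbons stands a C9-C4 bond order of 2.34. C5-C9 has covered 28% of the way to its product bond order, and C3-C4 has covered 36% of the way to its product bond order. On average the two forming bonds stand at 32% of their change in bond order. Regarding the place of the saddle point along the path, the blind forecast that the transition state would be central does not hold: the transition state is early.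

What remains is the energy. What follows is electronic energy at ωB97M-V/def2-TZVP on geometries from B3LYP-D3(BJ)/def2-SVP in the gas phase wherever nothing else is named, with each barrier counted from the complex of the two partners. For the step as a whole, the calculation arrives at a -44.3 kcal/mol reaction energy in electronic energy between the minima at the two ends of the path at ωB97M-V/def2-TZVP//B3LYP-D3(BJ)/def2-SVP in the gas phase. Keeping the structures of the saddle point and of the minima on both sides as B3LYP-D3(BJ)/def2-SVP gave them, the barrier in electronic energy above the complex of the two partners in the gas phase is 25.1 kcal/mol at B3LYP-D3(BJ)/def2-SVP, 24.0 kcal/mol at B3LYP-D3(BJ)/6-31G(d), 27.8 kcal/mol at M06-2X/def2-TZVP, 23.1 kcal/mol at PBE0-D3(BJ)/def2-TZVP and 27.2 kcal/mol at ωB97M-V/def2-TZVP. The blind forecast of 20.0 kcal/mol for the barrier in electronic energy above the complex of the two partners at ωB97M-V/def2-TZVP//B3LYP-D3(BJ)/def2-SVP in the gas phase came out 7.2 kcal/mol too low.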